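Notes to self, on what "the barrier" means for one saddle point. Structures first: `C/[CH:5]=[N+:8]1/CCC(=O)[N-:9]1.C[CH:4]=[O:7]>>C[C@@H:5]1[N:8]2CCC(=O)[N:9]2[O:7][C@H:4]1C`. The first molecule is built on a five-membered ring with two adjacent nitrogens and a ring carbonyl group. In it, C5 carries a methyl group and one hydrogen and is double-bonded to N8, which has the formal plus charge. N9 has the formal minus charge and is bonded to N8 and to the carbonyl carbon. In the second molecule, C4 carries a methyl group and one hydrogen and is double-bonded to O7. On the right, C5-C4 and N9-O7 are new bonds, while C5-N8 and C4-O7 each drop to a single bond.

As drawn, from left to right, this step is a 1,3-dipolar cycloaddition of an azomethine imine to a carbonyl group. This way round is one of two ways in which these two partners could add; calculation alone does not settle which way such partners take in an experiment.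

The transition state in question has the endo shape. How high is this saddle point? How far does its number move from one kind of energy to the next? And from which zero is it counted?

First the convention: the level is ωB97M-V/def2-TZVP//B3LYP-D3(BJ)/def2-SVP in the gas phase, the energies are given in electronic energy and a barrier is counted from the separated molecules, unless something else is named. On that footing the step has a 25.6 kcal/mol barrier above the separated molecules, in electronic energy at ωB97M-V/def2-TZVP//B3LYP-D3(BJ)/def2-SVP in the gas phase.

Now the ladder of energy kinds, one rung at a time. The first rung is a 28.2 kcal/mol barrier above the separated molecules, in electronic energy with zero-point energy at ωB97M-V/def2-TZVP//B3LYP-D3(BJ)/def2-SVP in the gas phase. The next rung is a 26.9 kcal/mol barrier above the separated molecules, in enthalpy at ωB97M-V/def2-TZVP//B3LYP-D3(BJ)/def2-SVP in the gas phase.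

The free energy of activation is the free-energy difference between the transition state and whatever the count starts from. The first free-energy entry is a 41.7 kcal/mol barrier above the separated molecules, in free energy (harmonic, 1 atm) at ωB97M-V/def2-TZVP//B3LYP-D3(BJ)/def2-SVP in the gas phase. The treatment of the low modes is the next thing to vary. Next in line is a 41.8 kcal/mol barrier above the separated molecules, in free energy (low modes after Grimme, 1 atm) at ωB97M-V/def2-TZVP//B3LYP-D3(BJ)/def2-SVP in the gas phase. The standard state is the last thing to vary. That leaves a 39.8 kcal/mol barrier above the separated molecules, in free energy (harmonic, 1 M) at ωB97M-V/def2-TZVP//B3LYP-D3(BJ)/def2-SVP in the gas phase and a 40.0 kcal/mol barrier above the separated molecules, in free energy (low modes after Grimme, 1 M) at ωB97M-V/def2-TZVP//B3LYP-D3(BJ)/def2-SVP in the gas phase.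

All of that counts from the separated molecules. What about the complex of the two partners as the zero? Back in electronic energy, that minimum gives a 35.5 kcal/mol barrier above the complex of the two partners, in electronic energy at ωB97M-V/def2-TZVP//B3LYP-D3(BJ)/def2-SVP in the gas phase. Free energy from the same zero brings a 39.3 kcal/mol barrier above the complex of the two partners, in free energy (low modes after Grimme, 1 atm) at ωB97M-V/def2-TZVP//B3LYP-D3(BJ)/def2-SVP in the gas phase.

How far apart do the two zeros lie? Counted from the complex of the two partners the barrier in electronic energy at B3LYP-D3(BJ)/def2-SVP in the gas phase is 11.8 kcal/mol higher than counted from the separated molecules. The depth of the complex is no sharp number here: in a double-zeta basis close partners borrow each other's basis functions, and that lowers both the complex and the transition state by a few kcal/mol against the separated molecules.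

Where does the step lead? The step ends on a reaction energy that comes to 20.6 kcal/mol between the minima at the two ends of the path, in electronic energy at ωB97M-V/def2-TZVP//B3LYP-D3(BJ)/def2-SVP in the gas phase. The calculation also holds a reaction energy that comes to 28.1 kcal/mol between the minima at the two ends of the path, in electronic energy at B3LYP-D3(BJ)/def2-SVP in the gas phase.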